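What can be said before anything is computed? Only what the drawing shows, so that comes here. One partner, `C=[N:7][C:1](=C)C`, has N7 carrying a methylene end through a double bond and joined by a single bond to C1. C1 in turn carries a methyl group and a methylene end of its own through a double bond. The other partner, `N/[CH:2]=[CH:3]/O`, is a carbon-carbon double bond with an amino group on C2 and a hydroxyl group on C3. The change as drawn is `C=[N:7][C:1](=C)C.N/[CH:2]=[CH:3]/O>>C=[N:7][C@H:2](N)[C@@H:3](O)[C:1](=C)C`.

Which bonds have to change? Reading the two sides against each other, C1-C3 forms, N7-C2 forms, C1-N7 breaks, and C3-C2 drops to a single bond. So two bonds form and one breaks. The reacting atoms C1, C3, C2 and N7 make a ring of four atoms at the transition state. The drawing gives this list of changes and leaves their sequence open.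

What might the groups suggest about that sequence? The forecaster reasoned that the lone pair of the amino group would push density onto C3. The forecaster mistakenly thought that the hydroxyl group on C3 would reinforce that, though this group in fact pushes density the other way, onto C2. It reasoned that C3 should attack C1 at the start and build the carbon-carbon bond. The forecaster pictured N7 then swinging from C1 onto C2 in a second stage of the same path. It concluded that the carbon-carbon bond would form ahead of the nitrogen shift, so the transition state should be late. The forecaster argued that a single bond would have to break and that charge would have to separate with nothing around the molecules to help. It inferred a barrier of real height from that.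

None of this can be tested until it is clear what is being counted. Energies are given in electronic energy at B3LYP-D3(BJ)/def2-SVP in the gas phase, unless something else is named, and a barrier is counted from the complex of the two partners. The bonds need a convention as well: bond orders are Wiberg bond orders in the IAO basis.

At each point of the path three contacts have to be read: C1-C3, N7-C2 and C1-N7. Where do they stand near the start of the stretch? At 1% of the stretch of the path in which the bonds change the electronic energy at B3LYP-D3(BJ)/def2-SVP in the gas phase is 17.5 kcal/mol above the complex of the two partners, with C1-C3 at 2.38 Å (bond order 0.09), N7-C2 at 2.46 Å (0.04), C1-N7 at 1.43 Å (1.05).

Where, then, is the top of the climb? The transition state comes at 48% of the stretch of the path in which the bonds change. The same three contacts are the thing to inspect at that top. At 48% of the stretch of the path in which the bonds change the electronic energy at B3LYP-D3(BJ)/def2-SVP in the gas phase is 46.4 kcal/mol above the complex of the two partners, with C1-C3 at 1.68 Å (bond order 0.75), N7-C2 at 1.87 Å (0.50), C1-N7 at 1.51 Å (0.88). Which of the changes has gone furthest there? C1-C3 is further along than N7-C2 at the transition state, and at the transition state, N7-C2 is further along than C1-N7. As for the position of the saddle point, the blind forecast that the transition state would be late does not hold: judged by how far the bond changes have come, the transition state is central.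

How high is that saddle point, and does a second level give the same answer? The calculation gives a barrier in electronic energy above the complex of the two partners at B3LYP-D3(BJ)/def2-SVP in the gas phase that comes to 46.4 kcal/mol. Beside it stands a barrier in electronic energy above the complex of the two partners at ωB97M-V/def2-TZVP//B3LYP-D3(BJ)/def2-SVP in the gas phase that comes to 49.2 kcal/mol. Turning to the height, the blind forecast of 30.0 kcal/mol for the barrier in electronic energy above the complex of the two partners at B3LYP-D3(BJ)/def2-SVP in the gas phase lies 16.4 kcal/mol under the calculated value.

Do the bonds change together or one after the other? A sceptic wants a single measure for each bond, and the place on the path where it is half changed serves. C1-C3 is half changed at 28% of the stretch of the path in which the bonds change, N7-C2 is half changed at 48% of that stretch, and C1-N7 is half changed at 75% of that stretch. Along the path C1-C3 changes before N7-C2, and along the path N7-C2 changes before C1-N7. The blind forecast that C1-C3 would change before C1-N7 along the path holds: along the path C1-C3 changes before C1-N7. With regard to the profile as a whole, the forecast that the path would run in two stages does not hold: the path has a single stage.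

What is left to check is the far side of the saddle point, where the broken contact should be visible in the numbers. At 99% of the stretch of the path in which the bonds change the electronic energy at B3LYP-D3(BJ)/def2-SVP in the gas phase is 12.0 kcal/mol above the complex of the two partners, with C1-C3 at 1.55 Å (bond order 0.96), N7-C2 at 1.47 Å (0.95), C1-N7 at 2.10 Å (0.12). The point at 99% of that stretch is not the path's end: its energy stands 27.3 kcal/mol above the minimum at the product end of the path. The step has a reaction energy of -15.3 kcal/mol in electronic energy between the minima at the two ends of the path at B3LYP-D3(BJ)/def2-SVP in the gas phase.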